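The forecaster had the drawn structures, the bonds that change, the level of theory and the medium to work from; it saw no number of the calculation. The step as drawn is `C[Si](C)(C)O[C:3]1=[CH:6][CH2:1][O:4][S@@:8](=O)[CH2:9]1>>C[Si](C)(C)O[C:3]([CH:6]=[CH2:1])=[CH2:9].O=[S:8]=[O:4]`. As drawn, from left to right, this step is a retro-hetero-Diels-Alder loss of sulfur dioxide from a sultine to a diene.

Read from the left, the reactant is a six-membered ring of C3, C6, C1, O4, S8 and C9. C3 carries the trimethylsilyloxy group, a double bond to C6 and a single bond to C9. C1 is a methylene carbon bound to O4, C9 is a methylene carbon bound to S8, and S8 carries one further oxygen outside the ring. Two bonds of the ring break: C1-O4 and C9-S8. Toward the products, C9-C3 rises to a double bond, C6-C1 rises to a double bond and C3-C6 drops to a single bond, which gives the silyloxy diene. O4-S8 gains double-bond character in the sulfur dioxide that leaves.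

From the structures one would expect the silyloxy group on C3 to matter. The forecaster reasoned, mistakenly, that the oxygen of that group would push electron density toward C9 through the double bond from C3 to C6 as C9-S8 stretched; donation through that double bond goes to C6, not to C9. It reasoned that the sulfur unit would be a good leaving partner for the supposed polarisation toward C9. C9-S8 was therefore expected to be stretched well beyond its normal length at the transition state. C1-O4 was expected to lag and to be less extended at its allylic methylene end. The forecaster judged the ring weakly bonded. It reasoned that the conjugation and donor stabilisation gained in the diene should ease the extrusion. The forecaster reasoned that both bonds would have to be substantially broken before the diene system could form, and that the transition state would therefore be late.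

The optimised transition state has a single imaginary frequency of 329i cm-1, and its reacting atoms form a ring of six atoms on an endo path. Take the carbon-sulfur bond. The path starts from a C9-S8 distance of 1.86 Å at the reactant end of the path and reaches a C9-S8 distance of 2.14 Å at the transition state. The forecast of 2.50 Å for C9-S8 was 0.36 Å too long. The carbon-oxygen bond runs from a C1-O4 distance of 1.44 Å at the reactant end of the path to a C1-O4 distance of 2.03 Å at the transition state. The forecast of 2.05 Å for C1-O4 was 0.02 Å too long, which counts as a hit. In the imaginary mode the motion divides between these two bonds: C9-S8 makes up 18% of the stretching of the two breaking bonds in the imaginary mode, and C1-O4 makes up 82% of the stretching of the two breaking bonds in the imaginary mode.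

Bond orders come next. Bond orders are Wiberg bond orders in the IAO basis and charges are IAO charges, at B3LYP-D3(BJ)/def2-SVP. How far have the two breaking bonds come? The transition state holds C9-S8 with a bond order of 0.52 at the transition state and C1-O4 with a bond order of 0.36. Across the carbon frame the calculation has C9-C3 with a bond order of 1.23, C6-C1 with a bond order of 1.48 and C3-C6 with a bond order of 1.35. The departing unit shows O4-S8 with a bond order of 1.10. C9-S8 has made 45% of its change in bond order, and C1-O4 has made 63% of its change in bond order. At the transition state, C9-S8 is less advanced than C1-O4. The blind forecast that C1-O4 would lag does not hold. The two breaking bonds have made 54% of their change in bond order on average at the transition state. The blind forecast that the transition state would be late does not hold: this is a central transition state. Along the path the bonds change in one stage.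

The charges on the atoms of the departing unit come from the same calculation. Oxygen O4 goes from a charge of -0.56 e on O4 at the reactant end of the path to a charge of -0.72 e on O4 at the transition state. Sulfur S8 goes from a charge of 1.25 e on S8 at the reactant end of the path to a charge of 1.28 e on S8 at the transition state.

What remains is the energy of the step. For all that comes now, the level is ωB97M-V/def2-TZVP//B3LYP-D3(BJ)/def2-SVP in the gas phase and the energies are given in electronic energy, unless something else is named; a barrier is counted from the minimum at the reactant end of the path. The step as a whole comes with a reaction energy of 5.1 kcal/mol in electronic energy between the minima at the two ends of the path at ωB97M-V/def2-TZVP//B3LYP-D3(BJ)/def2-SVP in the gas phase. The climb comes out as a barrier of 18.4 kcal/mol in electronic energy above the minimum at the reactant end of the path at ωB97M-V/def2-TZVP//B3LYP-D3(BJ)/def2-SVP in the gas phase. The blind forecast of 25.0 kcal/mol for the barrier in electronic energy above the minimum at the reactant end of the path at ωB97M-V/def2-TZVP//B3LYP-D3(BJ)/def2-SVP in the gas phase was 6.6 kcal/mol too high.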